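Let's read this step together, from the drawing: `[CH2:9]=[NH+:7][CH2-:2].CC(C)O[CH:5]=[CH2:3]>>CC(C)O[C@@H:5]1[CH2:2][NH:7][CH2:9][CH2:3]1`. The step drawn here, read from left to right, is a 1,3-dipolar cycloaddition of an azomethine ylide to an alkene. What sits at the reacting atoms? On the left you have the ylide: N7 carries one hydrogen and the formal positive charge and is double-bonded to C9, a methylene end; its other neighbour, C2, is a methylene end with the formal negative charge. Its partner is an isopropyl vinyl ether: C5 carries the isopropoxy oxygen and one hydrogen, and C3 is the methylene end of the alkene. And the right-hand side? You get one neutral molecule, a saturated five-membered ring with one nitrogen, running C5, C2, N7, C9, C3. Which bonds are new? Two form: C9-C3 and C2-C5. Which are gone? No bond breaks as drawn: C9-N7 drops to a single bond, and C3-C5 drops to a single bond. C5 is a stereocentre in the product, drawn in one configuration. Electronic energies in the gas phase are used throughout; each reaction energy is taken between the separate, relaxed molecules of the two sides; one set of geometries, optimised at B3LYP-D3(BJ)/def2-SVP, serves both levels. This step's reaction energy is -57.7 kcal/mol at B3LYP/def2-SVP and -63.1 kcal/mol at B3LYP-D3(BJ)/def2-SVP; the shift is -5.4 kcal/mol. For this class (449 counted steps), the shift has a median of -8.0 kcal/mol, eight of ten from -9.3 kcal/mol to -6.5 kcal/mol; this step, one of those counted, lies over that span. For a further step in this class, the estimate of the reaction energy at B3LYP-D3(BJ)/def2-SVP is the value at B3LYP/def2-SVP less 8.0 kcal/mol, give or take 1.5 kcal/mol, as far as that span reaches from the median; the margin tells how well the one level can stand in for the other in this class, not how accurate either is. On this step: -57.7 kcal/mol less 8.0 kcal/mol gives -65.7 kcal/mol; the value computed at B3LYP-D3(BJ)/def2-SVP is -63.1 kcal/mol; the two values lie 2.6 kcal/mol apart, outside the margin.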